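`COC(OC)c1ccc[n:6][c:7]1[N:1]=[N+:8]=[N-:4]>>COC(OC)c1ccc[n:6]2[c:7]1[n:1][n:8][n:4]2`

`C[Si](C)(C)Cc1ccc[n:6][c:7]1[N:1]=[N+:8]=[N-:4]>>C[Si](C)(C)Cc1ccc[n:6]2[c:7]1[n:1][n:8][n:4]2`

One class holds both reactions shown: taken from left to right as drawn, either one is an azide-tetrazole ring closure.

The dimethoxymethyl member and the (trimethylsilyl)methyl member differ in a single group: the dimethoxymethyl group of the one stands where the other has the (trimethylsilyl)methyl group. The left-hand side of each reaction is a pyridine ring with an open azide chain, joined to ring carbon C7 through N1 and running on through N8 to the end atom N4. C7 is bonded to the ring nitrogen N6. In the chain, N8 carries a formal positive charge and N4 a formal negative one. The right-hand side of each reaction is a bicyclic molecule with no formal charges, in which a five-membered tetrazole ring is fused to the six-membered ring. The two rings share N6 and C7. In both members the new bond is N6-N4, which closes the tetrazole ring, and no drawn bond is gone. C7-N1 and N8-N4 are ring bonds of the tetrazole on the right-hand side. On both sides the changed group stands on the ring carbon bonded to C7, so it sits next to C7 and on no atom of the new bond.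

The same structures, those optimised at B3LYP-D3(BJ)/def2-SVP, are used at both levels; one definition serves both members: right-hand side less left-hand side, taken between the reactant and the product, each at its lowest located minimum; reaction energies are ranked with their signs, the more negative being the lower, and not ranked at 1.0 kcal/mol or less apart; the reaction energies compared are electronic ones, for the gas phase.

At B3LYP-D3(BJ)/def2-SVP the reaction energy of the dimethoxymethyl member is 0.7 kcal/mol and that of the (trimethylsilyl)methyl member -0.9 kcal/mol: the (trimethylsilyl)methyl member is lower in reaction energy by 1.6 kcal/mol.

The dimethoxymethyl member's reaction energy at B3LYP-D3(BJ)/def2-TZVP amounts to 0.9 kcal/mol, the (trimethylsilyl)methyl member's to -0.8 kcal/mol: the (trimethylsilyl)methyl member is lower in reaction energy by 1.7 kcal/mol.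

Run the (trimethylsilyl)methyl member's reaction forwards and the dimethoxymethyl member's backwards, on paper: the energy of that exchange is the (trimethylsilyl)methyl member's reaction energy less the dimethoxymethyl member's.

The dimethoxymethyl member's reaction energy shifts by +0.2 kcal/mol between B3LYP-D3(BJ)/def2-SVP and B3LYP-D3(BJ)/def2-TZVP; the (trimethylsilyl)methyl member's shifts by +0.1 kcal/mol: the difference goes from -1.6 kcal/mol to -1.7 kcal/mol, a change of 0.1 kcal/mol.

The count for this class covers 447 pairs built from 391 reactions: a reaction energy shifts by 0.1 kcal/mol in the median, a difference by 0.1 kcal/mol (sizes only); eight in ten differences change by 0.3 kcal/mol at most; ranking is possible at B3LYP-D3(BJ)/def2-SVP for 162 pairs: at B3LYP-D3(BJ)/def2-TZVP the ranking comes out the same in 153, opposite in none, too close to call in 9; this pair was itself counted for the class.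

For a pair of the class that was not counted, the difference at B3LYP-D3(BJ)/def2-SVP is kept as the estimate at B3LYP-D3(BJ)/def2-TZVP, with 0.3 kcal/mol either way covering eight cases out of ten; the lower member stays the lower in 153 of 162 pairs that can be ranked; here the difference is no steadier than a single reaction energy, whose median shift is 0.1 kcal/mol against 0.1 kcal/mol; the 0.3 kcal/mol reflects how the differences scatter, not how accurate either level is.

For this pair the rule is off by 0.1 kcal/mol, a miss within the 0.3 kcal/mol that covers eight pairs in ten; and the (trimethylsilyl)methyl member keeps the lower reaction energy from B3LYP-D3(BJ)/def2-SVP to B3LYP-D3(BJ)/def2-TZVP.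

How often such an estimate holds was counted on some computed cases of the class; for further cases it may hold less often.

With the geometries unchanged, a better level, ωB97M-V/def2-TZVP, gives reaction energies of -4.8 kcal/mol for the dimethoxymethyl member and -6.6 kcal/mol for the (trimethylsilyl)methyl member. In electronic energy the step for the dimethoxymethyl member is therefore downhill, not uphill.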